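`Fc1ccc([C:2]#[N+:8][CH2-:4])cc1.C1CC1[N:9]=[CH2:6]`

Two bonds have to be made, C2-C6 and C4-N9, and none is drawn as breaking outright: `Fc1ccc([C:2]#[N+:8][CH2-:4])cc1.C1CC1[N:9]=[CH2:6]>>Fc1ccc([C:2]2=[N:8][CH2:4][N:9](C3CC3)[CH2:6]2)cc1`. The step drawn here, read from left to right, is a 1,3-dipolar cycloaddition of a nitrile ylide to an imine.

Reading the left side: C2 carries the fluorinated benzene ring and is triply bonded to N8, which bears the formal plus charge. N8 is also joined to C4, a methylene end with the formal minus charge. In the partner, N9 carries the cyclopropyl group and is double-bonded to C6, another methylene end. The chain of C2, N8 and C4 closes onto both atoms of the partner: C2 takes C6 and C4 takes N9. On the right, C2, N8, C4, N9 and C6 make a five-membered ring, with C2 double-bonded to N8 and the cyclopropyl group still on N9. C6-N9 drops to a single bond.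

What does it cost to reach the saddle point between these two sides? How much energy does the whole step release? And how far do those two numbers differ from level to level?

The saddle point and the minima on both sides were optimised at B3LYP-D3(BJ)/def2-SVP, and every other level in these notes is a single point on those structures. Unless something else is named, an energy here is an electronic energy at B3LYP-D3(BJ)/def2-SVP in the gas phase and a barrier is counted from the separated molecules. The saddle point of this step carries a barrier that comes to 4.7 kcal/mol in electronic energy above the separated molecules at B3LYP-D3(BJ)/def2-SVP in the gas phase. For the step as a whole, the calculation has a reaction energy that comes to -63.6 kcal/mol in electronic energy between the separate, relaxed molecules of the two sides at B3LYP-D3(BJ)/def2-SVP in the gas phase.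

Now the single points, one name after another. Start with B3LYP/6-31G(d), which shares part of its name with the geometry's own level. The saddle point now carries a barrier that comes to 11.0 kcal/mol in electronic energy above the separated molecules at B3LYP/6-31G(d)//B3LYP-D3(BJ)/def2-SVP in the gas phase. The whole step comes with a reaction energy that comes to -58.3 kcal/mol in electronic energy between the separate, relaxed molecules of the two sides at B3LYP/6-31G(d)//B3LYP-D3(BJ)/def2-SVP in the gas phase. With B3LYP-D3(BJ)/def2-SVP as the reference, B3LYP/6-31G(d)//B3LYP-D3(BJ)/def2-SVP gives a barrier, counted from the separated molecules, that is 6.3 kcal/mol higher, in electronic energy in the gas phase.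

Next is a pair, one name with two basis sets. Take M06-2X/6-311+G(d,p) to begin with. Its single point yields a barrier that comes to 6.6 kcal/mol in electronic energy above the separated molecules at M06-2X/6-311+G(d,p)//B3LYP-D3(BJ)/def2-SVP in the gas phase, and the step as a whole comes with a reaction energy that comes to -67.9 kcal/mol in electronic energy between the separate, relaxed molecules of the two sides at M06-2X/6-311+G(d,p)//B3LYP-D3(BJ)/def2-SVP in the gas phase. With B3LYP-D3(BJ)/def2-SVP as the reference, M06-2X/6-311+G(d,p)//B3LYP-D3(BJ)/def2-SVP gives a barrier, counted from the separated molecules, that is 1.9 kcal/mol higher, in electronic energy in the gas phase.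

Keep the name and change the basis set. The saddle point now has a barrier that comes to 7.5 kcal/mol in electronic energy above the separated molecules at M06-2X/def2-TZVP//B3LYP-D3(BJ)/def2-SVP in the gas phase. For the whole step, the entry is a reaction energy that comes to -66.4 kcal/mol in electronic energy between the separate, relaxed molecules of the two sides at M06-2X/def2-TZVP//B3LYP-D3(BJ)/def2-SVP in the gas phase. With B3LYP-D3(BJ)/def2-SVP as the reference, M06-2X/def2-TZVP//B3LYP-D3(BJ)/def2-SVP gives a barrier, counted from the separated molecules, that is 2.8 kcal/mol higher, in electronic energy in the gas phase.

One more name remains, with the basis set of the earlier member of the pair. On the same structures, the saddle point has a barrier that comes to 7.0 kcal/mol in electronic energy above the separated molecules at ωB97X-D/6-311+G(d,p)//B3LYP-D3(BJ)/def2-SVP in the gas phase. The whole step comes with a reaction energy that comes to -69.6 kcal/mol in electronic energy between the separate, relaxed molecules of the two sides at ωB97X-D/6-311+G(d,p)//B3LYP-D3(BJ)/def2-SVP in the gas phase. With B3LYP-D3(BJ)/def2-SVP as the reference, ωB97X-D/6-311+G(d,p)//B3LYP-D3(BJ)/def2-SVP gives a barrier, counted from the separated molecules, that is 2.3 kcal/mol higher, in electronic energy in the gas phase.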